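Look at what the forecaster had in front of it: the drawn structures, the bonds that change, the level, the medium and the question asked, and no number from any calculation. You get the same view now: `C(/[c:7]1[cH:8]c2c(O[C@]([C@H](C2)O)(CCC=C(C)C)C)[c:11]([O:9][CH2:2][CH:5]=[CH2:1])[cH:10]1)=C\c1cc(c2c(c1)OC([C@H](C2)O)(C)C)O>>CC1(C)Oc2cc(cc(c2C[C@@H]1O)O)/C=C/[C:7]1=[CH:8]C2=C(O[C@@](C)(CCC=C(C)C)[C@@H](O)C2)[C:11](=[O:9])[C@H:10]1[CH2:1][CH:5]=[CH2:2]`. The drawing shows the Claisen rearrangement of an allyl aryl ether. Read the labels with me. In the reactant, O9 sits on the ring carbon C11 and carries the allyl chain of C2, C5 and C1, with the double bond between C5 and C1. In the product, C1 is bonded to C10, and C2 and O9 are no longer bonded. O9 is a carbonyl oxygen on C11, the double bond of the chain lies between C2 and C5, and C7 and C8 share a double bond.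

What would somebody reason from this alone? The forecaster pictured a concerted shift of six electrons. The forecaster reasoned that the transition state must pay for partly giving up the aryl ring. That cost should push the barrier up. And the groups around the ring? The forecaster judged that the styryl group and the ring ether oxygen should shift the barrier only slightly. What should the transition state look like? The forecaster pictured it as loose and somewhat dissociative. The forecaster expected the carbon-oxygen bond to be strongly stretched there. The forecaster reasoned that the forming bond should be long there, since bonding to a ring carbon should develop more slowly than cleavage of the bond to oxygen.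

Now for the calculation. Geometries and energies stem from OrbMol v2 (a neural network potential). On the energies, the zero is the starting minimum, with gas-phase electronic energy, if nothing else is said. Set the product beside the reactant and you find a reaction energy of 5.7 kcal/mol from the first minimum to the last. How high does the barrier lie? Here the step shows a 36.2 kcal/mol barrier. The blind forecast of 36.0 kcal/mol for the barrier turned out 0.2 kcal/mol too low. The path was followed from one starting conformer.

What does the transition state look like? The bond orders are of Wiberg's kind, from GFN2-xTB. Around the ring, the computation returns an O9-C11 bond order of 1.42 in the transition state, a C11-C10 bond order of 1.22 and a C10-C7 bond order of 1.20. Next to these stands a C7-C8 bond order of 1.51. On the allyl chain you read a C5-C2 bond order of 1.46 and a C1-C5 bond order of 1.47. For the two bonds drawn as forming and breaking, the saddle point has a C1-C10 bond order of 0.36 and a C2-O9 bond order of 0.35.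

Now the lengths. Take the breaking bond in two pictures: the optimised structures have C2-O9 measuring 1.43 Å in the path's first minimum and C2-O9 measuring 2.02 Å at the transition state. The guess of 2.15 Å for C2-O9 proved 0.13 Å too long. And the forming bond? Here you find C1-C10 of length 1.56 Å at the path's end and C1-C10 measuring 2.15 Å in the transition structure. The guess of 2.35 Å for C1-C10 was 0.20 Å too long. The potential stands in for ωB97M-V with def2-TZVPD. To match DFT on similar steps, the energy of the saddle point was lowered by three tenths of a kcal/mol.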